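Both reactants are built on the same bicyclic frame, and they differ in one group only. The methoxymethyl member is `COC[C@H:9]1[CH2:11][C@H:5]2[CH:7]=[CH:10][C@@H:4]1[CH:2]=[CH:6]2`, the trifluoroacetyl member `O=C(C(F)(F)F)[C@@H:9]1[CH2:11][C@@H:5]2[CH:7]=[CH:10][C@H:4]1[CH:2]=[CH:6]2`. In each, the bridgeheads C4 and C5 are joined by the two-carbon bridge of C9 and C11 and by two bridges that each hold a double bond, C2-C6 and C7-C10. Two bonds break in the reaction as drawn, C4-C9 and C5-C11: C9 and C11 leave as an alkene, and the six carbons C2, C4, C5, C6, C7 and C10 remain as benzene. The varied group sits on C9, an atom at one end of a breaking bond. C11, the other atom of that bridge, is a methylene carbon and carries no group. In the methoxymethyl member, C9 bears a methylene carbon with a methoxy oxygen on it; in the trifluoroacetyl member, C9 bears a carbonyl carbon with a trifluoromethyl group on it. What does the exchange of this one group do to the barrier? And what happens at the transition state to the bond at C9, and to the bond at C11, one atom further off?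

For the energies that now come, barriers are counted from the reactant at its lowest located minimum; unless something else is named they are given in electronic energy, in the gas phase, at ωB97M-V/def2-TZVP//B3LYP-D3(BJ)/def2-SVP. In the calculation, going from the trifluoroacetyl member to the methoxymethyl member raises the barrier in electronic energy above the reactant at its lowest located minimum at ωB97M-V/def2-TZVP//B3LYP-D3(BJ)/def2-SVP in the gas phase by 9.9 kcal/mol, from 26.8 kcal/mol to 36.7 kcal/mol. The level used for the geometries gives its own pair of barriers. There, the barrier in electronic energy above the reactant at its lowest located minimum at B3LYP-D3(BJ)/def2-SVP in the gas phase for the trifluoroacetyl member, 18.2 kcal/mol, is lower than that for the methoxymethyl member, 30.0 kcal/mol.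

Now the two transition states. How long is the bond at the carbon that bears the group? In the optimised structures, C4-C9 at the transition state of the trifluoroacetyl member, 2.38 Å, is longer than that bond at the transition state of the methoxymethyl member, 2.11 Å. And the bond at the methylene carbon? For this bond, C5-C11 at the transition state of the trifluoroacetyl member, 1.81 Å, is shorter than that bond at the transition state of the methoxymethyl member, 2.07 Å.

Distances are one measure of a breaking bond, and bond orders are another. Here, the bond orders are of Wiberg's kind, in the IAO basis, at B3LYP-D3(BJ)/def2-SVP. How far along is each bond by that measure? At the transition state of the methoxymethyl member, C4-C9 and C5-C11 are about equally far along, and C4-C9 is further along than C5-C11 at the transition state of the trifluoroacetyl member. How evenly do the two bonds change? The computed values are these two: the synchronicity at the transition state of the trifluoroacetyl member, 0.65, is smaller than that at the transition state of the methoxymethyl member, 0.97. What share of the change has been made by the transition state? Counted over both bonds, the mean share of their change in bond order that the two breaking bonds have made at the transition state of the trifluoroacetyl member, 49%, and that at the transition state of the methoxymethyl member, 49%, are about the same. Along the path, the transition state is central in both members.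

The products of both members are benzene and an alkene that still bears the varied group. For this end of the step, the calculation has it that the reaction energy in electronic energy between the separate, relaxed molecules of the two sides at ωB97M-V/def2-TZVP//B3LYP-D3(BJ)/def2-SVP in the gas phase for the methoxymethyl member, 0.6 kcal/mol, is higher than that for the trifluoroacetyl member, -0.7 kcal/mol.

Does the barrier in this pair go along with the C5-C11 distance at the transition state?

In this pair the lower barrier in electronic energy above the reactant at its lowest located minimum at ωB97M-V/def2-TZVP//B3LYP-D3(BJ)/def2-SVP in the gas phase goes with the shorter C5-C11 distance at the transition state.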